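`C[N:8]([SiH3:9])[C:1](c1ccoc1)=[O:6]`

Look first at what is drawn. The nitrogen N8 carries a methyl group and a silyl group, and it is bonded to the carbonyl carbon C1. C1 also bears a furan ring, and its oxygen is O6. So Si9 sits on N8, and O6 stands on the neighbouring atom, C1. The step as drawn is `C[N:8]([SiH3:9])[C:1](c1ccoc1)=[O:6]>>C/[N:8]=[C:1](\c1ccoc1)[O:6][SiH3:9]`. As drawn, from left to right, this step is a 1,3-shift of a silyl group from nitrogen to oxygen. Comparing the two sides, Si9-N8 breaks, Si9-O6 forms, N8-C1 rises to a double bond and C1-O6 drops to a single bond.

The forecaster pictured silicon bridging both heteroatoms at once. It reasoned that silicon would tolerate such bridging, and that the amide would hold the two atoms close. The forecaster expected the oxygen to start bonding to silicon while the nitrogen bond still stood. That should keep the climb under the cost of a dissociative path. For the balance of the step, the forecaster reasoned that silicon-oxygen bonds were stronger than silicon-nitrogen bonds. It argued that the amide would give up its carbonyl, and that the imidate would recover only part of that loss through the carbon-nitrogen double bond. The forecaster concluded that the two effects would nearly cancel, and that the imidate should lie slightly below the amide.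

Now to the energies: barriers are counted from the reactant at its lowest located minimum; unless something else is named they are given in electronic energy, in the gas phase, at ωB97M-V/def2-TZVP//B3LYP-D3(BJ)/def2-SVP. The calculation arrives at a barrier in electronic energy above the reactant at its lowest located minimum at ωB97M-V/def2-TZVP//B3LYP-D3(BJ)/def2-SVP in the gas phase that comes to 10.1 kcal/mol. On the height of the climb, the blind forecast of 24.0 kcal/mol for the barrier in electronic energy above the reactant at its lowest located minimum at ωB97M-V/def2-TZVP//B3LYP-D3(BJ)/def2-SVP in the gas phase came out 13.9 kcal/mol too high. A second starting point stands beside that one, and from it the saddle point carries a barrier in electronic energy above the minimum at the reactant end of the path at ωB97M-V/def2-TZVP//B3LYP-D3(BJ)/def2-SVP in the gas phase that comes to 9.6 kcal/mol.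

Next comes the level of theory. Keeping the structures of the saddle point and of the minima on both sides as B3LYP-D3(BJ)/def2-SVP gave them, the barrier in electronic energy above the reactant at its lowest located minimum in the gas phase is 12.2 kcal/mol at B3LYP-D3(BJ)/def2-SVP, 10.6 kcal/mol at PBE0-D3(BJ)/def2-SVP, 10.9 kcal/mol at ωB97X-D/def2-TZVP and 10.1 kcal/mol at ωB97M-V/def2-TZVP. Take the other levels one at a time. Set against B3LYP-D3(BJ)/def2-SVP, PBE0-D3(BJ)/def2-SVP//B3LYP-D3(BJ)/def2-SVP lowers the barrier, counted from the reactant at its lowest located minimum, by 1.6 kcal/mol, both in electronic energy in the gas phase. Likewise, set against B3LYP-D3(BJ)/def2-SVP, ωB97X-D/def2-TZVP//B3LYP-D3(BJ)/def2-SVP lowers the barrier, counted from the reactant at its lowest located minimum, by 1.3 kcal/mol, both in electronic energy in the gas phase.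

That leaves where the step leads. The path ends with a 2.8 kcal/mol reaction energy in electronic energy between the minima at the two ends of the path at ωB97M-V/def2-TZVP//B3LYP-D3(BJ)/def2-SVP in the gas phase. The geometry's own level gives a 4.4 kcal/mol reaction energy in electronic energy between the minima at the two ends of the path at B3LYP-D3(BJ)/def2-SVP in the gas phase. The calculation also reports a 2.9 kcal/mol reaction energy in electronic energy between the separate, relaxed molecules of the two sides at ωB97M-V/def2-TZVP//B3LYP-D3(BJ)/def2-SVP in the gas phase. The blind forecast of -2.0 kcal/mol for the reaction energy in electronic energy between the separate, relaxed molecules of the two sides at ωB97M-V/def2-TZVP//B3LYP-D3(BJ)/def2-SVP in the gas phase came out 4.9 kcal/mol too low.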